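The bonds to be made and broken stand in the drawing, `CC[N:4](/[CH:1]=[N:8]/CC(C)C)[C:5](C)=O>>CC/[N:4]=[CH:1]/[N:8](CC(C)C)[C:5](C)=O`: C5-N8 forms and C5-N4 breaks. N4 carries the ethyl group, N8 the isobutyl group, and C5 keeps its methyl group and its oxygen on both sides of the arrow. As drawn, N4-C1 rises to a double bond and C1-N8 drops to a single bond. As drawn, from left to right, this step is a 1,3-shift of an acyl group between the two nitrogens of an amidine.

What has to be known before any number can be weighed? The origin of the geometries, to begin with: the saddle point and the minima on both sides were optimised at B3LYP-D3(BJ)/def2-SVP, and each other level is a single point on those geometries. Three questions stay open. How high is the saddle point at the geometry's own level? What energy lies between the two ends of the path? And how far from that barrier does each other level put its own?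

Unless something else is named, an energy here is an electronic energy at B3LYP-D3(BJ)/def2-SVP in the gas phase and a barrier is counted from the reactant at its lowest located minimum. For the height of the saddle point, the calculation gives a 38.9 kcal/mol barrier in electronic energy above the reactant at its lowest located minimum at B3LYP-D3(BJ)/def2-SVP in the gas phase. Next comes a 0.2 kcal/mol reaction energy in electronic energy between the reactant and the product, each at its lowest located minimum at B3LYP-D3(BJ)/def2-SVP in the gas phase.

A careful reader now asks whether these values belong to one level alone. Two of the other levels keep the basis set of the geometry's own level. Start with B3LYP/def2-SVP: what barrier stands there? On those geometries the calculation brings a 40.0 kcal/mol barrier in electronic energy above the reactant at its lowest located minimum at B3LYP/def2-SVP//B3LYP-D3(BJ)/def2-SVP in the gas phase. For the two ends of the path it brings a 0.7 kcal/mol reaction energy in electronic energy between the reactant and the product, each at its lowest located minimum at B3LYP/def2-SVP//B3LYP-D3(BJ)/def2-SVP in the gas phase. How large is the shift, and which way does it go? With B3LYP-D3(BJ)/def2-SVP as the reference, B3LYP/def2-SVP//B3LYP-D3(BJ)/def2-SVP gives a barrier, counted from the reactant at its lowest located minimum, that is 1.1 kcal/mol higher, in electronic energy in the gas phase.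

The second of these two levels is ωB97X-D/def2-SVP, and the same questions apply. On the same geometries it yields a 38.4 kcal/mol barrier in electronic energy above the reactant at its lowest located minimum at ωB97X-D/def2-SVP//B3LYP-D3(BJ)/def2-SVP in the gas phase. The ends of the path come out with a 0.4 kcal/mol reaction energy in electronic energy between the reactant and the product, each at its lowest located minimum at ωB97X-D/def2-SVP//B3LYP-D3(BJ)/def2-SVP in the gas phase. And the shift? With B3LYP-D3(BJ)/def2-SVP as the reference, ωB97X-D/def2-SVP//B3LYP-D3(BJ)/def2-SVP moves the barrier, counted from the reactant at its lowest located minimum, by no more than 0.5 kcal/mol, in electronic energy in the gas phase: the two values count as about the same.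

That leaves the two levels that share another basis set, PBE0-D3(BJ)/def2-TZVP and ωB97M-V/def2-TZVP. What stands at the saddle point in the former? The calculation has a 39.0 kcal/mol barrier in electronic energy above the reactant at its lowest located minimum at PBE0-D3(BJ)/def2-TZVP//B3LYP-D3(BJ)/def2-SVP in the gas phase. Between the ends of the path it has a 0.5 kcal/mol reaction energy in electronic energy between the reactant and the product, each at its lowest located minimum at PBE0-D3(BJ)/def2-TZVP//B3LYP-D3(BJ)/def2-SVP in the gas phase. Measured against the reference, what is the shift? With B3LYP-D3(BJ)/def2-SVP as the reference, PBE0-D3(BJ)/def2-TZVP//B3LYP-D3(BJ)/def2-SVP moves the barrier, counted from the reactant at its lowest located minimum, by no more than 0.1 kcal/mol, in electronic energy in the gas phase: the two values count as about the same.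

One level remains to be examined, with the same three checks. Its barrier is a 40.9 kcal/mol barrier in electronic energy above the reactant at its lowest located minimum at ωB97M-V/def2-TZVP//B3LYP-D3(BJ)/def2-SVP in the gas phase. Its value for the ends of the path is a 0.4 kcal/mol reaction energy in electronic energy between the reactant and the product, each at its lowest located minimum at ωB97M-V/def2-TZVP//B3LYP-D3(BJ)/def2-SVP in the gas phase. The last question is the shift once more. With B3LYP-D3(BJ)/def2-SVP as the reference, ωB97M-V/def2-TZVP//B3LYP-D3(BJ)/def2-SVP gives a barrier, counted from the reactant at its lowest located minimum, that is 2.0 kcal/mol higher, in electronic energy in the gas phase.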